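`O=C/[CH:6]=[CH:1]/[CH:9]=[CH:2]/CCC[CH:8]=[CH2:7]`

A: An aldehyde group sits on C6, at one end of two conjugated double bonds, C6 to C1 and C9 to C2. C2 carries a tether of three methylene groups running to C8, and C8 is double-bonded to the terminal methylene C7. The step as drawn is `O=C/[CH:6]=[CH:1]/[CH:9]=[CH:2]/CCC[CH:8]=[CH2:7]>>O=C[C@H:6]1[CH2:7][C@H:8]2CCC[C@H:2]2[CH:9]=[CH:1]1`.

B: Which bonds change?

A: As drawn, from left to right, this step is an intramolecular Diels-Alder reaction. C2-C8 forms and C6-C7 forms. C9-C1 rises to a double bond, C2-C9 drops to a single bond, C1-C6 drops to a single bond and C8-C7 drops to a single bond. The product has a six-membered ring fused to a five-membered ring.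

B: What could one expect from the structures alone?

A: The forecaster reasoned that the aldehyde would draw electron density out of the diene. It reasoned that a plain terminal alkene would then be a weak partner. The short tether should hold the alkene near the diene and spare much of the cost of organising the two ends. The forecaster expected a strongly downhill step because two pi bonds would turn into two sigma bonds. It thought the lost conjugation of the aldehyde would cost little.

B: How high is the climb, and on what footing?

A: The setting, unless another is named: electronic energy, ωB97M-V/def2-TZVP//B3LYP-D3(BJ)/def2-SVP, the gas phase, with a barrier measured from the reactant at its lowest located minimum. The saddle point stands at a 26.9 kcal/mol barrier above the reactant at its lowest located minimum, in electronic energy at ωB97M-V/def2-TZVP//B3LYP-D3(BJ)/def2-SVP in the gas phase. The blind forecast of 24.0 kcal/mol for the barrier in electronic energy above the reactant at its lowest located minimum at ωB97M-V/def2-TZVP//B3LYP-D3(BJ)/def2-SVP in the gas phase turned out 2.9 kcal/mol too low.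

B: And with other kinds of energy?

A: Zero-point energy brings a 27.6 kcal/mol barrier above the reactant at its lowest located minimum, in electronic energy with zero-point energy at ωB97M-V/def2-TZVP//B3LYP-D3(BJ)/def2-SVP in the gas phase. Enthalpy gives a 26.2 kcal/mol barrier above the reactant at its lowest located minimum, in enthalpy at ωB97M-V/def2-TZVP//B3LYP-D3(BJ)/def2-SVP in the gas phase. Free energy gives a 30.7 kcal/mol barrier above the reactant at its lowest located minimum, in free energy (harmonic, 1 atm) at ωB97M-V/def2-TZVP//B3LYP-D3(BJ)/def2-SVP in the gas phase. Treating the low modes gives a 29.7 kcal/mol barrier above the reactant at its lowest located minimum, in free energy (low modes after Grimme, 1 atm) at ωB97M-V/def2-TZVP//B3LYP-D3(BJ)/def2-SVP in the gas phase.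

B: What does the standard state add?

A: The standard state fixes the pressure or concentration at which each species enters a free energy. The molar choice gives a 30.7 kcal/mol barrier above the reactant at its lowest located minimum, in free energy (harmonic, 1 M) at ωB97M-V/def2-TZVP//B3LYP-D3(BJ)/def2-SVP in the gas phase. With the low modes treated, it gives a 29.7 kcal/mol barrier above the reactant at its lowest located minimum, in free energy (low modes after Grimme, 1 M) at ωB97M-V/def2-TZVP//B3LYP-D3(BJ)/def2-SVP in the gas phase.

B: Now keep the geometries and change the method.

A: Level after level on the same structures (the saddle point and the minima on both sides, from B3LYP-D3(BJ)/def2-SVP), the barrier in electronic energy above the reactant at its lowest located minimum in the gas phase reads 22.6 kcal/mol at B3LYP-D3(BJ)/def2-SVP, 25.2 kcal/mol at M06-2X/6-311+G(d,p), 26.5 kcal/mol at M06-2X/def2-TZVP, 21.7 kcal/mol at PBE0-D3(BJ)/def2-TZVP and 26.9 kcal/mol at ωB97M-V/def2-TZVP. Taking the methods in turn, going from B3LYP-D3(BJ)/def2-SVP to M06-2X/6-311+G(d,p)//B3LYP-D3(BJ)/def2-SVP, in electronic energy in the gas phase, raises the barrier, counted from the reactant at its lowest located minimum, by 2.6 kcal/mol. Next, going from B3LYP-D3(BJ)/def2-SVP to M06-2X/def2-TZVP//B3LYP-D3(BJ)/def2-SVP, in electronic energy in the gas phase, raises the barrier, counted from the reactant at its lowest located minimum, by 3.9 kcal/mol. Then, going from B3LYP-D3(BJ)/def2-SVP to PBE0-D3(BJ)/def2-TZVP//B3LYP-D3(BJ)/def2-SVP, in electronic energy in the gas phase, moves the barrier, counted from the reactant at its lowest located minimum, by 0.9 kcal/mol: the two values count as about the same.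

B: Where does the step lead?

A: The step has a reaction energy of -33.0 kcal/mol between the reactant and the product, each at its lowest located minimum, in electronic energy at ωB97M-V/def2-TZVP//B3LYP-D3(BJ)/def2-SVP in the gas phase. The path has a reaction energy of -35.7 kcal/mol between the minima at the two ends of the path, in electronic energy at ωB97M-V/def2-TZVP//B3LYP-D3(BJ)/def2-SVP in the gas phase. The path also shows a reaction energy of -30.1 kcal/mol between the minima at the two ends of the path, in electronic energy at B3LYP-D3(BJ)/def2-SVP in the gas phase. The blind forecast of -37.0 kcal/mol for the reaction energy in electronic energy between the reactant and the product, each at its lowest located minimum at ωB97M-V/def2-TZVP//B3LYP-D3(BJ)/def2-SVP in the gas phase turned out 4.0 kcal/mol too low.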